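`O=[C:2]1[O:5][C@@H:1]2[CH:8]=[CH:11][C@@:7]1(F)[CH:6]=[C:4]2c1ncco1`

The reactant is a bicyclic lactone whose two-atom bridge spans a six-membered carbocycle. The bridge consists of the carbonyl carbon C2 and the ring oxygen O5. Fluorine sits on the bridgehead C7, which also carries C2. The other bridgehead, C1, bears a hydrogen and O5. An oxazole ring hangs on C4, the alkene carbon next to C1, and C6 links C4 back to C7. The second alkene of the carbocycle, C8 and C11, joins C1 to C7 by the other route. The step is drawn as `O=[C:2]1[O:5][C@@H:1]2[CH:8]=[CH:11][C@@:7]1(F)[CH:6]=[C:4]2c1ncco1>>O=[C:2]=[O:5].F[c:7]1[cH:11][cH:8][cH:1][c:4](-c2ncco2)[cH:6]1`. The step drawn here, read from left to right, is a retro-Diels-Alder loss of carbon dioxide from the bicyclic adduct of a 2-pyrone and an alkyne. C7-C2 and C1-O5 break, so the bridge leaves as carbon dioxide. The carbons C1, C4, C6, C7, C8 and C11 make up the benzene ring of the product, with fluorine still on C7 and the oxazole ring still on C4.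

From the structures the forecaster reasoned that the gain of a full aromatic ring and a very stable carbon dioxide molecule would lower the barrier. The forecaster reasoned that two sigma bonds of the lactone would be traded for a benzene ring and the two strong carbon-oxygen double bonds of carbon dioxide. It concluded that the electronic energy should drop on that trade.

What follows is electronic energy at ωB97M-V/def2-TZVP on geometries from B3LYP-D3(BJ)/def2-SVP in the gas phase wherever nothing else is named, with each barrier counted from the reactant at its lowest located minimum. The climb to the saddle point comes to a barrier of 18.9 kcal/mol in electronic energy above the reactant at its lowest located minimum at ωB97M-V/def2-TZVP//B3LYP-D3(BJ)/def2-SVP in the gas phase. The blind forecast of 27.0 kcal/mol for the barrier in electronic energy above the reactant at its lowest located minimum at ωB97M-V/def2-TZVP//B3LYP-D3(BJ)/def2-SVP in the gas phase came out 8.1 kcal/mol too high. The minimum at the reactant end of the path is a starting point of its own, and from it the calculation has a barrier of 18.9 kcal/mol in electronic energy above the minimum at the reactant end of the path at ωB97M-V/def2-TZVP//B3LYP-D3(BJ)/def2-SVP in the gas phase.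

Now the level of theory. On the geometries optimised at B3LYP-D3(BJ)/def2-SVP, the saddle point's and those of the minima on both sides, the barrier in electronic energy above the reactant at its lowest located minimum in the gas phase comes to 14.2 kcal/mol at B3LYP-D3(BJ)/def2-SVP, 13.7 kcal/mol at B3LYP-D3(BJ)/6-31G(d), 19.1 kcal/mol at M06-2X/def2-TZVP, 17.7 kcal/mol at ωB97X-D/6-311+G(d,p) and 18.9 kcal/mol at ωB97M-V/def2-TZVP. With the geometries kept, going from B3LYP-D3(BJ)/def2-SVP to M06-2X/def2-TZVP//B3LYP-D3(BJ)/def2-SVP, in electronic energy in the gas phase, raises the barrier, counted from the reactant at its lowest located minimum, by 4.9 kcal/mol. Next in the series, going from B3LYP-D3(BJ)/def2-SVP to ωB97X-D/6-311+G(d,p)//B3LYP-D3(BJ)/def2-SVP, in electronic energy in the gas phase, raises the barrier, counted from the reactant at its lowest located minimum, by 3.5 kcal/mol. Going from B3LYP-D3(BJ)/def2-SVP to B3LYP-D3(BJ)/6-31G(d)//B3LYP-D3(BJ)/def2-SVP, in electronic energy in the gas phase, moves the barrier, counted from the reactant at its lowest located minimum, by 0.5 kcal/mol, which counts as about the same.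

Now the medium. For acetonitrile, going from the gas phase to a conductor-like polarizable continuum model of acetonitrile at B3LYP-D3(BJ)/def2-SVP, in electronic energy, moves the barrier, counted from the reactant at its lowest located minimum, by 0.5 kcal/mol, which counts as about the same, and going from the gas phase to the SMD (solvation model based on density) continuum model of acetonitrile at B3LYP-D3(BJ)/def2-SVP, in electronic energy, moves the barrier, counted from the reactant at its lowest located minimum, by 0.4 kcal/mol, which counts as about the same. For toluene, going from the gas phase to a conductor-like polarizable continuum model of toluene at B3LYP-D3(BJ)/def2-SVP, in electronic energy, moves the barrier, counted from the reactant at its lowest located minimum, by 0.3 kcal/mol, which counts as about the same, and going from the gas phase to the SMD (solvation model based on density) continuum model of toluene at B3LYP-D3(BJ)/def2-SVP, in electronic energy, moves the barrier, counted from the reactant at its lowest located minimum, by 0.2 kcal/mol, which counts as about the same.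

What remains is where the step leads. The path ends on a reaction energy of -49.9 kcal/mol in electronic energy between the minima at the two ends of the path at ωB97M-V/def2-TZVP//B3LYP-D3(BJ)/def2-SVP in the gas phase. It also shows a reaction energy of -55.5 kcal/mol in electronic energy between the minima at the two ends of the path at B3LYP-D3(BJ)/def2-SVP in the gas phase. The calculation has a reaction energy of -47.3 kcal/mol in electronic energy between the separate, relaxed molecules of the two sides at ωB97M-V/def2-TZVP//B3LYP-D3(BJ)/def2-SVP in the gas phase. The blind forecast of -42.0 kcal/mol for the reaction energy in electronic energy between the separate, relaxed molecules of the two sides at ωB97M-V/def2-TZVP//B3LYP-D3(BJ)/def2-SVP in the gas phase came out 5.3 kcal/mol too high.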